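`CO[C:4]1=[C:6](OC)[C@H:9](C(C)C)[C:1]1=O`

The reactant is a four-membered ring of four carbons, and every ring atom carries something. C4 and C6 each bear a methoxy group, C9 bears an isopropyl group and a hydrogen, and C1 bears the carbonyl oxygen. C1 is bonded to C4 and to C9, and C4 and C6 are joined by the ring's double bond. The step as drawn is `CO[C:4]1=[C:6](OC)[C@H:9](C(C)C)[C:1]1=O>>CO[C:4](/[C:6](OC)=[CH:9]/C(C)C)=[C:1]=O`. Reading the two sides against each other, C1-C9 breaks, so the ring opens. C1-C4 rises to a double bond and C6-C9 rises to a double bond, while C4-C6 drops to a single bond. Both methoxy groups stay on their carbons, C9 keeps its hydrogen and its isopropyl group, and C1 ends with two neighbours, C4 and its oxygen. C9, a stereocentre in the ring as drawn, is one no longer on the right-hand side.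

The step drawn here, read from left to right, is an electrocyclic ring opening of a cyclobutenone to a vinylketene.

The saddle point and the minima on both sides were optimised at B3LYP-D3(BJ)/def2-SVP, and each other level discussed here is a single point on those structures. Three questions are open. How high is the barrier at the level of the optimisation? What is the energy of the open chain relative to the ring? And what do the other levels give for these same structures?

For the numbers that follow, the level is B3LYP-D3(BJ)/def2-SVP in the gas phase and the energies are given in electronic energy, unless something else is named; a barrier is counted from the reactant at its lowest located minimum. The calculation gives a 27.6 kcal/mol barrier in electronic energy above the reactant at its lowest located minimum at B3LYP-D3(BJ)/def2-SVP in the gas phase. Setting the open-chain product against the ring, the optimised structures have a reaction energy in electronic energy between the separate, relaxed molecules of the two sides at B3LYP-D3(BJ)/def2-SVP in the gas phase that comes to 16.7 kcal/mol.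

The structures are next taken through a single point at M06-2X/6-311+G(d,p). That single point returns a 30.9 kcal/mol barrier in electronic energy above the reactant at its lowest located minimum at M06-2X/6-311+G(d,p)//B3LYP-D3(BJ)/def2-SVP in the gas phase. For the two end structures it has a reaction energy in electronic energy between the separate, relaxed molecules of the two sides at M06-2X/6-311+G(d,p)//B3LYP-D3(BJ)/def2-SVP in the gas phase that comes to 16.4 kcal/mol. How far does this barrier lie from the one at the level of the optimisation? Set against B3LYP-D3(BJ)/def2-SVP, M06-2X/6-311+G(d,p)//B3LYP-D3(BJ)/def2-SVP raises the barrier, counted from the reactant at its lowest located minimum, by 3.3 kcal/mol, both in electronic energy in the gas phase.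

The remaining single point is at ωB97X-D/6-311+G(d,p). Here the saddle point comes with a 32.3 kcal/mol barrier in electronic energy above the reactant at its lowest located minimum at ωB97X-D/6-311+G(d,p)//B3LYP-D3(BJ)/def2-SVP in the gas phase. The end structures show a reaction energy in electronic energy between the separate, relaxed molecules of the two sides at ωB97X-D/6-311+G(d,p)//B3LYP-D3(BJ)/def2-SVP in the gas phase that comes to 19.4 kcal/mol. The same question applies to this barrier. Set against B3LYP-D3(BJ)/def2-SVP, ωB97X-D/6-311+G(d,p)//B3LYP-D3(BJ)/def2-SVP raises the barrier, counted from the reactant at its lowest located minimum, by 4.7 kcal/mol, both in electronic energy in the gas phase.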